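How do these two molecules end up as one ring, and what does it cost?

Start with the ring of five atoms in which the bonds change, and read it off the drawn step: `C1CC1[N+:9](=[CH2:6])[O-:1].CCC[C:4]#[N:5]>>CCC[C:4]1=[N:5][CH2:6][N:9](C2CC2)[O:1]1`. Walk round it from oxygen: O1, N9, C6, N5, C4, and back to O1. The step drawn here, read from left to right, is a 1,3-dipolar cycloaddition of a nitrone to a nitrile. Partner A is `[CH2:6]=[N+:9]([O-:1])C1CC1`, which bears O1, C6 and N9, and partner B is `CCC[C:4]#[N:5]`, which bears C4 and N5. In partner A, N9 carries the formal positive charge and O1 the formal negative charge, and N9 also carries a cyclopropyl ring, while C6 is a bare methylene end. In partner B, C4 carries a propyl chain and N5 carries nothing further.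

Two bonds form: C6-N5 and O1-C4. Each new bond joins one end of partner A to one end of partner B: the methylene carbon to the nitrile nitrogen, the oxygen to the nitrile carbon. C6-N9 drops to a single bond, and the triple bond N5-C4 becomes a double bond. N9-O1 is drawn single on both sides. The oxygen ends up neutral in the ring, and so does N9. The new ring keeps the propyl chain on C4 and the cyclopropyl ring on N9.

That leaves the open questions. How long are the new bonds at the transition state? How far has each come? Which partner gives electrons? How high is the climb, and where does the step end?

The optimised structure has C6-N5 at 2.06 Å and O1-C4 at 1.88 Å at the transition state. To follow the bonding, note that charges are IAO charges and bond orders are Wiberg bond orders in the IAO basis, at B3LYP-D3(BJ)/def2-SVP. In the calculation, C6-N5 has made 39% of its change in bond order at the transition state, and O1-C4 has made 41% of its change in bond order. O1-C4 and C6-N5 are about equally far along at the transition state. The bonds already present in the partners carry a C6-N9 bond order of 1.40 at the transition state, an N5-C4 bond order of 2.41 and an N9-O1 bond order of 1.11. The transition state is early, and the path has a single stage.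

Now the electrons. Which way do they move? On the computed charges, partner A has given up 0.07 e of charge at the transition state, and partner B has taken up 0.07 e of charge at the transition state. Which pair of frontier orbitals stands closer in energy? Between the two partners, the gap from the HOMO of partner A to the LUMO of partner B at B3LYP-D3(BJ)/def2-SVP, 6.8 eV, is smaller than the gap from the HOMO of partner B to the LUMO of partner A at B3LYP-D3(BJ)/def2-SVP, 8.1 eV.

Then the energy. For the climb itself, the level is PBE0-D3(BJ)/def2-TZVP//B3LYP-D3(BJ)/def2-SVP in the gas phase and the energies are given in free energy (low modes after Grimme, 1 M), unless something else is named; a barrier is counted from the separated molecules. The calculation gives a barrier of 27.2 kcal/mol in free energy (low modes after Grimme, 1 M) above the separated molecules at PBE0-D3(BJ)/def2-TZVP//B3LYP-D3(BJ)/def2-SVP in the gas phase. What does it cost to bend each partner into its shape at the saddle point, and what comes back from their contact? As computed, the electronic distortion energy of partner A at B3LYP-D3(BJ)/def2-SVP in the gas phase, 24.1 kcal/mol, is larger than that of partner B, 10.4 kcal/mol. The 24.1 kcal/mol of electronic energy to distort partner A, the 10.4 kcal/mol of electronic energy to distort partner B and the electronic interaction energy of -20.9 kcal/mol between them add up to the barrier of 13.6 kcal/mol in electronic energy above the separated molecules at B3LYP-D3(BJ)/def2-SVP in the gas phase.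

Where does the step end? The step closes with a reaction energy in free energy (low modes after Grimme, 1 M) between the separate, relaxed molecules of the two sides at PBE0-D3(BJ)/def2-TZVP//B3LYP-D3(BJ)/def2-SVP in the gas phase that comes to -13.9 kcal/mol.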